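The alkyne `CC(C)(C)OC[C:7]#[CH:2]` offers two reacting carbons. C2 stands at the end of the triple bond and bears one hydrogen. C7 bears a methylene group that leads through an ether oxygen to a tert-butyl group, and it is the substituted end of the alkyne. The partner `C[S:5][OH:3]` carries a methyl group on S5, and S5 is joined to O3, which bears H3. Three atoms of this partner are involved: S5 goes to one alkyne carbon, H3 goes to the other, and O3 stays on S5.

The fork lies in which alkyne carbon takes which atom. One path is drawn as `CC(C)(C)OC[C:7]#[CH:2].C[S:5][OH:3]>>CC(C)(C)OC[C:7](=[CH2:2])[S@@:5](C)=[O:3]`: C7-S5 forms, C2-H3 forms and O3-H3 breaks, and C2 ends as a methylene end. The rival path is drawn as `CC(C)(C)OC[C:7]#[CH:2].C[S:5][OH:3]>>CC(C)(C)OC/[CH:7]=[CH:2]/[S@:5](C)=[O:3]`: C2-S5 forms, C7-H3 forms and O3-H3 breaks, and each carbon of the new double bond then bears one hydrogen. Each path makes two bonds and breaks one, S5-O3 goes from a single to a double bond on both, and each product side has a carbon-carbon double bond where the alkyne had its triple bond. How far has each changing bond come at the transition state of each path? How high is each barrier?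

For the progress of the bonds, by bond order is meant the Wiberg bond order in the IAO basis, at B3LYP-D3(BJ)/def2-SVP. On the path that joins S5 to C7, the optimised structure has 1.55 Å for C2-H3 and 2.31 Å for C7-S5 and 1.11 Å for O3-H3 at the transition state of the sulfur at more substituted carbon path. Along this path, C7-S5 has covered 46% of the way to its product bond order, and C2-H3 has covered 29% of the way to its product bond order. For the bond that breaks, O3-H3 has covered 30% of the way to its product bond order.

On the path that joins S5 to C2, the saddle point has 1.45 Å for C7-H3 and 2.32 Å for C2-S5 and 1.16 Å for O3-H3 at the transition state of the sulfur at less substituted carbon path. Along this path, C2-S5 has covered 49% of the way to its product bond order, and C7-H3 has covered 38% of the way to its product bond order. For the bond that breaks, O3-H3 has covered 33% of the way to its product bond order.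

Now the heights of the two saddle points. Unless the sentence names something else, read every energy as electronic energy at ωB97M-V/def2-TZVP on geometries from B3LYP-D3(BJ)/def2-SVP in the gas phase and every barrier as measured from the separated molecules. Set side by side, going from the sulfur at less substituted carbon path to the sulfur at more substituted carbon path lowers the barrier in electronic energy above the separated molecules at ωB97M-V/def2-TZVP//B3LYP-D3(BJ)/def2-SVP in the gas phase by 3.9 kcal/mol, from 12.8 kcal/mol to 8.9 kcal/mol. The sulfur at more substituted carbon path is favoured over the sulfur at less substituted carbon path, of the paths computed.

What of the two product sides? The reaction energy in electronic energy between the separate, relaxed molecules of the two sides at ωB97M-V/def2-TZVP//B3LYP-D3(BJ)/def2-SVP in the gas phase on the sulfur at less substituted carbon path, -34.2 kcal/mol, and that on the sulfur at more substituted carbon path, -33.9 kcal/mol, are about the same.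

Where do the two saddle points differ? The breaking bond O3-H3 is the one that both paths share. O3-H3 at the transition state of the sulfur at less substituted carbon path, 1.16 Å, is longer than that bond at the transition state of the sulfur at more substituted carbon path, 1.11 Å, and the share of its change in bond order that O3-H3 has made at the transition state of the sulfur at less substituted carbon path, 33%, and that at the transition state of the sulfur at more substituted carbon path, 30%, are about the same. Where does each saddle point lie along its path? The transition state is early in both paths. And how do the bonds stand against each other within each saddle point? At the transition state of the sulfur at more substituted carbon path, C7-S5 is further along than C2-H3, and C7-S5 is further along than O3-H3 at the transition state of the sulfur at more substituted carbon path. At the transition state of the sulfur at more substituted carbon path, O3-H3 and C2-H3 are about equally far along. At the transition state of the sulfur at less substituted carbon path, O3-H3 is less advanced than C2-S5.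

A second pair of barriers closes the comparison: the barrier in electronic energy above the separated molecules at B3LYP-D3(BJ)/def2-SVP in the gas phase on the sulfur at less substituted carbon path, 6.3 kcal/mol, is higher than that on the sulfur at more substituted carbon path, 2.4 kcal/mol.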